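On seeing `C/[N+:3]([CH2-:9])=[CH:4]/[C:6](C)=O.CO/[CH:1]=[CH:5]/C>>CO[C@H:1]1[C@H:4]([C:6](C)=O)[N:3](C)[CH2:9][C@@H:5]1C`, the forecaster thought first of the acetyl group on C4. As drawn, from left to right, this step is a 1,3-dipolar cycloaddition of an azomethine ylide to an alkene. Partner A is `[CH2-:9]/[N+:3](C)=[CH:4]\[C:6](C)=O`, which bears N3, C4, C6 and C9, and partner B is `C/[CH:5]=[CH:1]/OC`, which bears C1 and C5. In partner A, N3 bears a methyl group and is joined to C4 and to the methylene end C9. The drawing gives N3 a formal positive charge and C9 a formal negative charge. In partner B, C1 bears a methoxy group and C5 bears a methyl group. The two new bonds are C4-C1 and C9-C5, and in the drawing C1-C5 and N3-C4 drop to single bonds. The product as drawn holds a five-membered ring with one nitrogen atom, and the acetyl group stays on as a substituent of that ring.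

The forecaster reasoned that the acetyl group should stabilise the ylide and leave C4 the more electron-poor end, while C9 should stay the nucleophilic end, but that polarity is probably mistaken: the enolate-like C4 is more likely the nucleophilic end, and C9 the electrophilic one. The methoxy group was mistakenly thought to make C1 electron-rich, whereas it makes the far carbon, C5, the electron-rich one. To the forecaster, on those premises, the two partners looked mismatched in a polar sense, with C4 acceptor-like and C1 donor-like. The forecaster argued that charge should pass from the enol ether toward the stabilised end of the ylide. The forecaster expected C4-C1 to be the shorter forming bond at the saddle point, with C9-C5 the longer one. The barrier called for a separate judgement. The forecaster judged that neither partner should be strongly activated toward the other, and it settled on a single figure above the separated molecules from that. The forecaster expected this step to be strongly exothermic and the forming bonds to be still long at the saddle point, and so it expected a transition state that lies early.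

Now to the optimised structure. The saddle point has a single imaginary frequency of 346i cm-1. How far apart do the reacting carbons stand there? The structure has C4-C1 at 2.64 Å at the transition state. The forecast of 2.20 Å for C4-C1 came out 0.44 Å too short. For the other forming bond the saddle point shows C9-C5 at 2.11 Å. The forecast of 2.40 Å for C9-C5 came out 0.29 Å too long. For scale, the finished ring has C4-C1 at 1.57 Å at the product end of the path and C9-C5 at 1.55 Å.

Distances alone leave open how much bonding is present at the saddle point. Bond orders are Wiberg bond orders in the IAO basis and charges are IAO charges, at B3LYP-D3(BJ)/def2-SVP. On that measure the structure carries a bond order of 0.19 for C4-C1 at the transition state and a bond order of 0.43 for C9-C5. Elsewhere in the reacting framework stand a bond order of 1.46 for C1-C5, a bond order of 1.22 for C4-C6 and a bond order of 1.32 for C9-N3. Expressed as progress, C4-C1 stands at 20% of its change in bond order, and C9-C5 stands at 43% of its change in bond order. The balance between the two forming bonds is given by a synchronicity of 0.64 at the transition state. The motion across the saddle point divides in its own way: of the stretching of the two forming bonds in the imaginary mode, C4-C1 makes up 25%, and of the stretching of the two forming bonds in the imaginary mode, C9-C5 makes up 75%. On average the two forming bonds stand at 31% of their change in bond order at the transition state, and the blind forecast that the transition state would be early holds: the saddle point is early.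

The energies come next. Unless the sentence names something else, read every energy as electronic energy at ωB97M-V/def2-TZVP on geometries from B3LYP-D3(BJ)/def2-SVP in the gas phase and every barrier as measured from the separated molecules. Across the whole step the calculation arrives at a reaction energy that comes to -55.0 kcal/mol between the separate, relaxed molecules of the two sides, in electronic energy at ωB97M-V/def2-TZVP//B3LYP-D3(BJ)/def2-SVP in the gas phase. What does it cost to bend each molecule into its saddle-point shape? The electronic distortion energy of partner A at B3LYP-D3(BJ)/def2-SVP in the gas phase, 11.7 kcal/mol, and that of partner B, 11.7 kcal/mol, are about the same. Opposite that cost stands an electronic interaction energy of -22.0 kcal/mol between the two distorted partners at the transition state at B3LYP-D3(BJ)/def2-SVP in the gas phase. How high, then, is the saddle point? The climb comes out as a 6.4 kcal/mol barrier above the separated molecules, in electronic energy at ωB97M-V/def2-TZVP//B3LYP-D3(BJ)/def2-SVP in the gas phase. The blind forecast of 14.0 kcal/mol for the barrier in electronic energy above the separated molecules at ωB97M-V/def2-TZVP//B3LYP-D3(BJ)/def2-SVP in the gas phase came out 7.6 kcal/mol too high.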